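`C=[C:3]1[CH-:4][C@@H:8](C)[N+:5]1(N)N`

Start with the bonds, because you can read them straight off the drawing. N5-C8 breaks. Beside it, C4-C8 rises to a double bond, and C3-C4 stays a single line in both drawings, which you can check for yourself in the labelled reaction `C=[C:3]1[CH-:4][C@@H:8](C)[N+:5]1(N)N>>C=[C:3](/[CH:4]=[CH:8]\C)[N:5](N)N`.

Now look at what you begin with, `C=[C:3]1[CH-:4][C@@H:8](C)[N+:5]1(N)N`. What ring do you see? C3, C4, C8 and N5 are joined in a ring of four atoms. N5 carries a formal positive charge and two amino groups, C4 carries a formal negative charge, C8 bears a methyl group, and C3 holds a methylene group outside the ring. And what do you end with? An open chain, `C=[C:3](/[CH:4]=[CH:8]\C)[N:5](N)N`, in which both formal charges are gone and N5 is still attached to C3. At the saddle point the reacting atoms form a ring of four atoms.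

So you have one step and one saddle point. The saddle point and the minima on both sides were optimised at B3LYP-D3(BJ)/def2-SVP in the gas phase; every other level is a single point on those geometries. Here are the questions to keep open. How high is the barrier for opening this ring? How does that number move when the level changes? And what happens to the reaction energy along the way?

You need a convention before any energy is named: what follows is electronic energy at B3LYP-D3(BJ)/def2-SVP in the gas phase wherever nothing else is named, with each barrier counted from the minimum at the reactant end of the path. For the opening of the ring the calculation gives a barrier of 10.1 kcal/mol in electronic energy above the minimum at the reactant end of the path at B3LYP-D3(BJ)/def2-SVP in the gas phase. For the whole step it gives a reaction energy of -49.7 kcal/mol in electronic energy between the minima at the two ends of the path at B3LYP-D3(BJ)/def2-SVP in the gas phase.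

Take the next functional. Here the calculation gives a barrier of 13.3 kcal/mol in electronic energy above the minimum at the reactant end of the path at M06-2X/def2-TZVP//B3LYP-D3(BJ)/def2-SVP in the gas phase. Which way is that? In the calculation, going from B3LYP-D3(BJ)/def2-SVP to M06-2X/def2-TZVP//B3LYP-D3(BJ)/def2-SVP, in electronic energy in the gas phase, raises the barrier, counted from the minimum at the reactant end of the path, by 3.2 kcal/mol. For the step as a whole you get a reaction energy of -47.2 kcal/mol in electronic energy between the minima at the two ends of the path at M06-2X/def2-TZVP//B3LYP-D3(BJ)/def2-SVP in the gas phase.

Then the third functional. The calculation gives a barrier of 12.6 kcal/mol in electronic energy above the minimum at the reactant end of the path at ωB97M-V/def2-TZVP//B3LYP-D3(BJ)/def2-SVP in the gas phase, and for the step a reaction energy of -46.7 kcal/mol in electronic energy between the minima at the two ends of the path at ωB97M-V/def2-TZVP//B3LYP-D3(BJ)/def2-SVP in the gas phase. And the shift against the geometry's own level? In the calculation, going from B3LYP-D3(BJ)/def2-SVP to ωB97M-V/def2-TZVP//B3LYP-D3(BJ)/def2-SVP, in electronic energy in the gas phase, raises the barrier, counted from the minimum at the reactant end of the path, by 2.5 kcal/mol.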